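Question: how high is the barrier of the step below, and how does that number vary with the kind of energy, the level of theory and the medium?

The step is `CCO/[C:11]([CH:8]=[CH2:3])=[CH:4]/[CH:10]=[CH:2]\[C:6](C)=[CH2:9]>>CCO[C:11]1=[CH:8]/[CH2:3][CH2:9]\[C:6](C)=[CH:2]/[CH:10]=[CH:4]\1`. The chain ends in two methylene carbons, C3 and C9, and C3-C9 forms. C9 is bonded to C6, which bears a methyl group. C3 is bonded to C8, which bears one hydrogen, and C8 is bonded in turn to C11, which carries the ethoxy group. C4, C10 and C2 each bear one hydrogen and link C11 to C6. Along the chain, C3-C8 drops to a single bond, C8-C11 rises to a double bond, C11-C4 drops to a single bond, C4-C10 rises to a double bond, C10-C2 drops to a single bond, C2-C6 rises to a double bond and C6-C9 drops to a single bond. The product holds an eight-membered ring.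

How high does the saddle point stand? What becomes of that height in each kind of energy, at each level and in each medium? Where does the step end?

The step drawn here, read from left to right, is an 8 pi electrocyclic ring closure of an octatetraene. The barrier is counted from the lowest conformer of the tetraene; the reactant end of the computed path is a coiled form of the chain that lies above that conformer, so the small height over that end is not the barrier of the reaction.

Unless the sentence names something else, read every energy as electronic energy at ωB97M-V/def2-TZVP on geometries from B3LYP-D3(BJ)/def2-SVP in the gas phase and every barrier as measured from the reactant at its lowest located minimum. The saddle point, in the calculation, has a barrier of 18.1 kcal/mol above the reactant at its lowest located minimum, in electronic energy at ωB97M-V/def2-TZVP//B3LYP-D3(BJ)/def2-SVP in the gas phase.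

The zero-point correction leaves a barrier of 17.7 kcal/mol above the reactant at its lowest located minimum, in electronic energy with zero-point energy at ωB97M-V/def2-TZVP//B3LYP-D3(BJ)/def2-SVP in the gas phase. Enthalpy comes next, with a barrier of 17.0 kcal/mol above the reactant at its lowest located minimum, in enthalpy at ωB97M-V/def2-TZVP//B3LYP-D3(BJ)/def2-SVP in the gas phase.

The free energy of activation is the free-energy difference between the transition state and its starting minimum, the quantity that enters a rate expression. The harmonic treatment gives a barrier of 18.7 kcal/mol above the reactant at its lowest located minimum, in free energy (harmonic, 1 atm) at ωB97M-V/def2-TZVP//B3LYP-D3(BJ)/def2-SVP in the gas phase. Grimme's handling of the low modes gives a barrier of 18.5 kcal/mol above the reactant at its lowest located minimum, in free energy (low modes after Grimme, 1 atm) at ωB97M-V/def2-TZVP//B3LYP-D3(BJ)/def2-SVP in the gas phase. At the other standard state, the harmonic treatment has a barrier of 18.7 kcal/mol above the reactant at its lowest located minimum, in free energy (harmonic, 1 M) at ωB97M-V/def2-TZVP//B3LYP-D3(BJ)/def2-SVP in the gas phase, and the handling of low modes has a barrier of 18.5 kcal/mol above the reactant at its lowest located minimum, in free energy (low modes after Grimme, 1 M) at ωB97M-V/def2-TZVP//B3LYP-D3(BJ)/def2-SVP in the gas phase.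

The same geometries can be taken to other levels. With the saddle point and the minima on both sides kept as optimised at B3LYP-D3(BJ)/def2-SVP, the barrier in electronic energy above the reactant at its lowest located minimum in the gas phase comes to 14.7 kcal/mol at B3LYP-D3(BJ)/def2-SVP, 13.2 kcal/mol at B3LYP-D3(BJ)/6-31G(d), 17.5 kcal/mol at M06-2X/def2-TZVP, 14.6 kcal/mol at PBE0-D3(BJ)/def2-TZVP and 18.1 kcal/mol at ωB97M-V/def2-TZVP. Against the geometry's own level, in electronic energy in the gas phase, the change from B3LYP-D3(BJ)/def2-SVP to B3LYP-D3(BJ)/6-31G(d)//B3LYP-D3(BJ)/def2-SVP lowers the barrier, counted from the reactant at its lowest located minimum, by 1.5 kcal/mol. Next, in electronic energy in the gas phase, the change from B3LYP-D3(BJ)/def2-SVP to M06-2X/def2-TZVP//B3LYP-D3(BJ)/def2-SVP raises the barrier, counted from the reactant at its lowest located minimum, by 2.8 kcal/mol. Last among these, in electronic energy in the gas phase, the change from B3LYP-D3(BJ)/def2-SVP to PBE0-D3(BJ)/def2-TZVP//B3LYP-D3(BJ)/def2-SVP moves the barrier, counted from the reactant at its lowest located minimum, by 0.1 kcal/mol: the two values count as about the same.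

Solvent comes at the end of the comparison. For acetonitrile, at B3LYP-D3(BJ)/def2-SVP, in electronic energy, a conductor-like polarizable continuum model of acetonitrile in place of the gas phase moves the barrier, counted from the reactant at its lowest located minimum, by 0.6 kcal/mol: the two values count as about the same. In the other treatment of that solvent, at B3LYP-D3(BJ)/def2-SVP, in electronic energy, the SMD (solvation model based on density) continuum model of acetonitrile in place of the gas phase moves the barrier, counted from the reactant at its lowest located minimum, by 0.4 kcal/mol: the two values count as about the same. For toluene, at B3LYP-D3(BJ)/def2-SVP, in electronic energy, a conductor-like polarizable continuum model of toluene in place of the gas phase moves the barrier, counted from the reactant at its lowest located minimum, by 0.3 kcal/mol: the two values count as about the same. In its other treatment, at B3LYP-D3(BJ)/def2-SVP, in electronic energy, the SMD (solvation model based on density) continuum model of toluene in place of the gas phase moves the barrier, counted from the reactant at its lowest located minimum, by 0.0 kcal/mol: the two values count as about the same.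

The step ends with a reaction energy of -23.6 kcal/mol between the minima at the two ends of the path, in electronic energy at B3LYP-D3(BJ)/def2-SVP in the gas phase. The ring closure has a reaction energy of -26.4 kcal/mol between the minima at the two ends of the path, in electronic energy at ωB97M-V/def2-TZVP//B3LYP-D3(BJ)/def2-SVP in the gas phase.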